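`C=[N:1][C:4](=O)C(C)(C)O.[H][H]>>C=[NH:1].CC(C)(O)[CH:4]=O` An N-acyl imine, whose acyl carbon bears a carbon with two methyl groups and a hydroxyl group, meets dihydrogen and is cleaved into methanimine and an aldehyde. C4-Ha and N1-Hb form; Ha-Hb and C4-N1 break. Which has come furthest at the transition state: the bond between the two hydrogen atoms of dihydrogen, the bond between imine nitrogen and acyl carbon, or one of the two new bonds to hydrogen?

The reacting atoms form a ring of four atoms at the transition state, and each end of the path is one complex in which the molecules lie side by side.

In the order reactant end of the path, transition state, product end, the bonds that change have these Wiberg orders (IAO basis, at B3LYP-D3(BJ)/def2-SVP): C4-Ha 0.00, 0.24, 0.90; N1-Hb 0.01, 0.61, 0.91; Ha-Hb 0.99, 0.25, 0.00; C4-N1 1.09, 0.89, 0.03. For the bond within dihydrogen and the amide-type bond of the acyl imine, at the transition state Ha-Hb, which breaks, has gone through 75% of its change in bond order, the most among the bonds that form or break, and C4-N1, which breaks, through 19%, the least. Over the bonds that form or break (C4-Ha, N1-Hb, Ha-Hb and C4-N1) the synchronicity at the transition state comes to 0.66; at 1 all of them would have gone through the same share of their change in bond order.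

Atom by atom, the IAO charge, at B3LYP-D3(BJ)/def2-SVP, in e at the reactant end of the path, the transition state, the product end: Ha -0.02, -0.23, 0.11; Hb 0.01, 0.23, 0.24; N1 -0.25, -0.19, -0.40; C4 0.43, 0.38, 0.26. Ha is the hydrogen atom that becomes the formyl hydrogen of the aldehyde, next to the carbonyl oxygen and the carbon bearing the hydroxyl group; Ha is more negative at the transition state than at either end of the path: by 0.21 e than at the reactant end, by 0.34 e than at the product end. Hb is its partner in dihydrogen and is bound in the product to the nitrogen of methanimine, beside the methylene end; the largest shift toward positive charge among the named atoms on the way to the transition state is Hb's: 0.22 e.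

Reactant end of the path, transition state, product end: in that order, the sum of the Wiberg orders of the changing bonds that end at one atom: Ha (C4-Ha and Ha-Hb): 0.99, 0.49, 0.90, the transition state's the lowest of the three; Hb (N1-Hb and Ha-Hb): 1.00, 0.86, 0.91, the transition state's neither the lowest nor the highest of the three by as much as 0.10. Lowest at the transition state, by 0.10 or more against both ends, in 95, neither lowest nor highest by that much in 5, highest in 0: that is how the sum of the orders of an atom's changing bonds stands in every 100 named atoms, in the steps computed for this set as this one was, that have two or more such bonds and are more negative at the transition state than at either end of the path; Ha is among the 95 with the lowest sum at the transition state.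

For this cleavage of C4-N1 by dihydrogen the calculation gives a barrier of 57.7 kcal/mol in electronic energy above the separated molecules at ωB97M-V/def2-TZVP//B3LYP-D3(BJ)/def2-SVP in the gas phase.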